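`[CH2:3]=[CH2:1].C1CCC([C:10](=[O:8])[O:9][OH:4])C1>>[CH2:3]1[CH2:1][O:4]1.C1CCC([C:10]([OH:8])=[O:9])C1`

`[CH2:3]=[CH2:1].Fc1ccc([C:10](=[O:8])[O:9][OH:4])cc1>>[CH2:3]1[CH2:1][O:4]1.Fc1ccc([C:10]([OH:8])=[O:9])cc1`

The two reactions shown share their class: either one, taken from left to right as drawn, is an epoxidation of an alkene by a peracid (the Prilezhaev reaction).

The cyclopentyl member and the 4-fluorophenyl member both have ethene on the left-hand side, with C1 and C3 as its two carbons. Beside it stands a peracid whose chain runs from the carbonyl carbon C10, double-bonded to O8, through O9 and O4 to the hydrogen H4. The right-hand side of each reaction holds oxirane, a three-membered ring of C1, C3 and O4, and a carboxylic acid. The bond changes are identical in the two drawings. Three bonds are new on the right-hand side: C3-O4, C1-O4 and H4-O8. Two are gone: O4-H4 and O4-O9. C3-C1 drops to a single bond, C10-O8 drops to a single bond, and O9-C10 rises to a double bond. In the acid, the former H4 sits on O8 and O9 is the carbonyl oxygen. One group separates the members: a cyclopentyl ring on C10 in the cyclopentyl member, a 4-fluorophenyl ring on C10 in the 4-fluorophenyl member. On both sides of each reaction this group is attached through a ring carbon directly to C10, an atom whose bonds change. The fluorine stands at the ring position opposite that carbon. The oxirane carries no such group.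

Both reaction energies are defined alike: the difference between the separate, relaxed molecules of the two sides, with the left-hand side subtracted; the same structures, those optimised in the gas phase, are used in both media; the level B3LYP-D3(BJ)/def2-SVP and electronic energy are common to the four reaction energies; lower means further towards the negative; at 1.0 kcal/mol or less apart, two reaction energies are too close to call.

In the gas phase the reaction energy of the cyclopentyl member is -45.8 kcal/mol and that of the 4-fluorophenyl member -47.1 kcal/mol, so that the 4-fluorophenyl member lies 1.3 kcal/mol lower.

In a conductor-like polarizable continuum model of toluene the cyclopentyl member shows a reaction energy of -47.3 kcal/mol, the 4-fluorophenyl member one of -48.7 kcal/mol, so that the 4-fluorophenyl member lies 1.4 kcal/mol lower.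

The difference, the 4-fluorophenyl member's reaction energy less the cyclopentyl member's, is what a formal exchange would cost or give: the 4-fluorophenyl member's reaction forwards together with the cyclopentyl member's backwards.

Putting the conductor-like model of toluene in place of the gas phase shifts the cyclopentyl member's reaction energy by -1.5 kcal/mol and the 4-fluorophenyl member's by -1.6 kcal/mol; that takes the difference from -1.3 kcal/mol to -1.4 kcal/mol: a change of 0.1 kcal/mol.

For 570 pairs from 412 reactions of the class, the median sizes are 1.5 kcal/mol for the shift of a reaction energy and 0.2 kcal/mol for the change of a difference; in eight pairs out of ten the change stays at 0.5 kcal/mol or less; of 314 pairs with a lower member in the gas phase, that member is still the lower in the conductor-like model of toluene in 302, the other one in none, and the call is too close in 12; this pair is part of that count.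

If a further pair from the class is to be judged, carry the difference in the gas phase over unchanged; eight times out of ten the difference in the conductor-like model of toluene lies within 0.5 kcal/mol of that; of the 314 ranked pairs the ranking survives in 302; single reaction energies are shifted at least twice as much, 1.5 kcal/mol against 0.2 kcal/mol in the median; agreement between the two settings is counted; the accuracy of the continuum model is a separate matter.

This pair's own difference changes by 0.1 kcal/mol between the two settings, within the rule's 0.5 kcal/mol; the 4-fluorophenyl member stays the lower member, in the gas phase and in the conductor-like model of toluene.

How often such an estimate holds was counted on some computed cases of the class; for further cases it may hold less often.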